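`C[C:5](C)([C:1](=O)O)[C@:4](N)(O)[CH3:8]`

The ring in which the bonds change holds four atoms at the saddle point, C1, C5, C4 and C8, in the step `C[C:5](C)([C:1](=O)O)[C@:4](N)(O)[CH3:8]>>C[C:5](C)=[C:4](N)O.O=[C:1](O)[CH3:8]`. In the reactant `C[C:5](C)([C:1](=O)O)[C@:4]([CH3:8])(N)O`, C5 carries two methyl groups and the carboxyl carbon C1, and C4 carries an amino group, a hydroxyl group and the methyl carbon C8. Two bonds break, C4-C8 and C5-C1; the new bond C8-C1 forms; and C4-C5 rises to a double bond. C8 ends on C1 in `CC(=O)O`, and the amino and hydroxyl groups stay on C4 in `C[C:5](C)=[C:4](N)O`, with the two methyl groups on C5. Every hydrogen atom stays on the atom that bore it.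

The saddle point and the minima on both sides were optimised at B3LYP-D3(BJ)/def2-SVP in the gas phase; every other level here is a single point on those geometries. How high does the saddle point lie above the reactant end of the path at the level of the optimisation? What reaction energy belongs to the step there? And how far do those numbers differ at the two further levels?

Unless something else is named, an energy here is an electronic energy at B3LYP-D3(BJ)/def2-SVP in the gas phase, and a barrier is counted from the minimum at the reactant end of the path. For the saddle point, the calculation gives a 73.6 kcal/mol barrier in electronic energy above the minimum at the reactant end of the path at B3LYP-D3(BJ)/def2-SVP in the gas phase. For the two ends of the path, the optimised structures yield a reaction energy in electronic energy between the minima at the two ends of the path at B3LYP-D3(BJ)/def2-SVP in the gas phase that comes to 11.6 kcal/mol.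

Now the geometries stay as they are, and the next level takes over. The saddle point here comes out with a 79.0 kcal/mol barrier in electronic energy above the minimum at the reactant end of the path at M06-2X/def2-TZVP//B3LYP-D3(BJ)/def2-SVP in the gas phase. The two ends of the path are linked by a reaction energy in electronic energy between the minima at the two ends of the path at M06-2X/def2-TZVP//B3LYP-D3(BJ)/def2-SVP in the gas phase that comes to 12.8 kcal/mol. Going from B3LYP-D3(BJ)/def2-SVP to M06-2X/def2-TZVP//B3LYP-D3(BJ)/def2-SVP, in electronic energy in the gas phase, raises the barrier, counted from the minimum at the reactant end of the path, by 5.4 kcal/mol.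

One level remains, on those same geometries. This calculation assigns the saddle point a 78.3 kcal/mol barrier in electronic energy above the minimum at the reactant end of the path at ωB97M-V/def2-TZVP//B3LYP-D3(BJ)/def2-SVP in the gas phase. For the two ends of the path, it returns a reaction energy in electronic energy between the minima at the two ends of the path at ωB97M-V/def2-TZVP//B3LYP-D3(BJ)/def2-SVP in the gas phase that comes to 14.6 kcal/mol. Going from B3LYP-D3(BJ)/def2-SVP to ωB97M-V/def2-TZVP//B3LYP-D3(BJ)/def2-SVP, in electronic energy in the gas phase, raises the barrier, counted from the minimum at the reactant end of the path, by 4.7 kcal/mol.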